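`O=[C:9]1[CH2:6][C@H:3](c2ccc(Br)cc2)[O:5]1>>O=[C:9]=[O:5].Brc1ccc([CH:3]=[CH2:6])cc1`

`O=C[C@H:3]1[CH2:6][C:9](=O)[O:5]1>>O=C[CH:3]=[CH2:6].O=[C:9]=[O:5]`

As drawn, from left to right, either reaction is a loss of carbon dioxide from a beta-lactone ([2+2] cycloreversion to an alkene).

The four-membered lactone ring is the same in both reactions: a ring oxygen, a carbonyl carbon, a methylene and a ring carbon with one hydrogen and one substituent. Going by the labels, C9 is the carbonyl carbon, O5 is the ring oxygen bonded to it, C6 is the methylene, and C3 is the substituted carbon, which closes the ring through its bond to O5. Two ring bonds break, C6-C9 and C3-O5. Of the two ring bonds that remain, C6-C3 rises to a double bond and O5-C9 rises to a double bond. The one group that changes is the substituent on C3. The 4-bromophenyl member carries a benzene ring there, with bromine para to the point of attachment. The formyl member carries an aldehyde group there, joined through its carbonyl carbon. In each case the group sits directly on C3, an atom that loses a bond to O5. C9 leaves with both its oxygens as carbon dioxide. The other product is the alkene made from C3 and C6: a bromostyrene from the 4-bromophenyl member and acrolein from the formyl member.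

One set of geometries, from B3LYP-D3(BJ)/def2-SVP, serves both kinds of energy, and the harmonic frequencies come from there too; every barrier below is computed at B3LYP-D3(BJ)/def2-SVP in the gas phase; either member's barrier starts from the reactant at its lowest located minimum; gaps of 1.0 kcal/mol or less are left uncalled; 298.15 K and 1 atm, ideal gas, are the conditions of the free energies.

The 4-bromophenyl member's barrier stands at 32.0 kcal/mol and the formyl member's at 38.9 kcal/mol in electronic energy; the 4-bromophenyl member's is the lower by 6.9 kcal/mol.

The 4-bromophenyl member comes to a barrier of 29.1 kcal/mol in free energy, the formyl member to one of 36.4 kcal/mol, a gap of 7.3 kcal/mol with the 4-bromophenyl member as the lower.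

The 4-bromophenyl member's barrier moves by -2.9 kcal/mol from electronic energy to free energy, the formyl member's by -2.5 kcal/mol; with its sign, as the formyl member's barrier less the 4-bromophenyl member's, the gap reads +6.9 kcal/mol and then +7.3 kcal/mol: a move of 0.4 kcal/mol.

For the 196 pairs counted in this class, which 106 reactions make up, barriers move by 3.1 kcal/mol in the median, gaps by 0.3 kcal/mol, each taken without its sign; in eight of ten pairs the gap moves by 0.7 kcal/mol at most; of the 151 pairs whose gap is called in electronic energy, the order in free energy is the same in 142, the reverse in none and too close to call in 9; the count takes in this pair too.

If a further pair of this class is in question, the gap in electronic energy stands for the gap in free energy, give or take 0.7 kcal/mol in eight cases of ten; a barrier by itself moves by 3.1 kcal/mol in the median, at least twice as far as a gap (0.3 kcal/mol); the 0.7 kcal/mol comes from the spread of the gaps' moves and says nothing of the error of the harmonic treatment.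

With 0.4 kcal/mol, the move of this pair's gap lies within the allowance of 0.7 kcal/mol; the order of the two holds, with the 4-bromophenyl member the lower in electronic energy as in free energy.

How often such an estimate holds was counted on some computed cases of the class; for further cases it may hold less often.

Outside that comparison, on the same geometries, the more reliable ωB97M-V/def2-TZVP gives electronic barriers of 39.2 kcal/mol for the 4-bromophenyl member and 45.0 kcal/mol for the formyl member.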